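`N#Cc1ccc([C:4](=[O:8])[N-:6][N+:1]#[C:9]c2ccccc2)cc1`

Take the four bonds C9-O8, C4-O8, N6-C4 and C9-N1: which of them have to be made, and which have to be broken, in this reaction? `N#Cc1ccc([C:4](=[O:8])[N-:6][N+:1]#[C:9]c2ccccc2)cc1>>N#Cc1ccc(-[c:4]2[o:8][c:9](-c3ccccc3)[n:1][n:6]2)cc1` The step drawn here, read from left to right, is a ring closure of an N-acyl nitrile imine to a 1,3,4-oxadiazole.

Look at the left-hand side. What is this molecule? You can read it as an open chain of five atoms strung between two benzene rings. One ring carries a cyano group, and opposite that group it carries the carbonyl carbon C4. C4 has a double bond to O8 and a single bond to N6. N6 bears a formal negative charge and is joined to N1, which bears a formal positive charge. N1 is joined by a triple bond to C9, and C9 carries the second ring, a plain phenyl group. So O8 stands at one end of the chain and C9 at the other.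

What has to be made? C9-O8 forms, and it joins those two ends, so a ring of five atoms closes. What has to be broken? As drawn, every atom keeps its neighbours, and the other three bonds change in order. C4-O8 drops to a single bond. N6-C4 gains double-bond character. C9-N1, triple on the left, becomes a bond of the new ring.

What do you have on the right? A neutral ring of O8, C9, N1, N6 and C4, with the cyano-bearing ring on C4 and the phenyl group on C9.

Both barriers count from the reactant at its lowest located minimum, at B3LYP-D3(BJ)/def2-SVP in the gas phase, with geometries and harmonic frequencies of that level; in this class one molecule passes through the saddle point. Vibrations keep half a quantum each even at absolute zero: the zero-point energy; its change on the way to the saddle point goes into the barrier. In electronic energy 6.8 kcal/mol, with zero-point energy 6.3 kcal/mol: this reaction's correction comes to -0.5 kcal/mol. In the 97 reactions counted for this class the median correction is -0.4 kcal/mol, four in five from -0.5 kcal/mol to -0.3 kcal/mol. Taking 0.4 kcal/mol off the electronic barrier of each of these reactions gave the one with zero-point energy to within 0.1 kcal/mol in at least four cases in five: the margin to keep. What the median correction gives here, 6.4 kcal/mol, misses the computed 6.3 kcal/mol by 0.1 kcal/mol: inside the margin.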